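In `CC[C:1](CC=O)([CH2:6]C)[Se@@:9](C)=[O:3]` the carbon C1 carries four substituents: an ethyl group, a second ethyl group whose methylene carbon is C6, a two-carbon arm ending in an aldehyde group, and the selenium atom Se9. Se9 bears a methyl group and the oxygen O3, and H6 is bonded to C6, the neighbour of C1. The whole change is drawn as `CC[C:1](CC=O)([CH2:6]C)[Se@@:9](C)=[O:3]>>CC/[C:1](CC=O)=[CH:6]/C.C[Se:9][OH:3]`. As drawn, from left to right, this step is a selenoxide syn elimination. Comparing the two sides, H6-O3 forms, H6-C6 and C1-Se9 break, C6-C1 rises to a double bond, and Se9-O3 drops to a single bond. One molecule goes in and two come out: an alkene that keeps the aldehyde arm, and a selenium compound with Se9, O3 and H6 in one chain.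

All these changes pass through one saddle point, and its barrier can be quoted as several numbers. How high is that saddle point? From which minimum is the climb counted? What do other levels give on the same structures, and what does a continuum medium add?

Unless the sentence names something else, read every energy as electronic energy at ωB97M-V/def2-TZVP on geometries from B3LYP-D3(BJ)/def2-SVP in the gas phase and every barrier as measured from the reactant at its lowest located minimum. On that convention the step has a barrier that comes to 26.0 kcal/mol in electronic energy above the reactant at its lowest located minimum at ωB97M-V/def2-TZVP//B3LYP-D3(BJ)/def2-SVP in the gas phase. A second starting point lies on the path itself. From it, the same saddle point has a barrier that comes to 20.9 kcal/mol in electronic energy above the minimum at the reactant end of the path at ωB97M-V/def2-TZVP//B3LYP-D3(BJ)/def2-SVP in the gas phase.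

The next question is the level of theory. Level after level on the same structures (the saddle point and the minima on both sides, from B3LYP-D3(BJ)/def2-SVP), the barrier in electronic energy above the reactant at its lowest located minimum in the gas phase reads 17.7 kcal/mol at B3LYP-D3(BJ)/def2-SVP, 25.4 kcal/mol at M06-2X/def2-TZVP, 19.6 kcal/mol at PBE0-D3(BJ)/def2-SVP and 26.0 kcal/mol at ωB97M-V/def2-TZVP. As a shift, with B3LYP-D3(BJ)/def2-SVP as the reference, M06-2X/def2-TZVP//B3LYP-D3(BJ)/def2-SVP gives a barrier, counted from the reactant at its lowest located minimum, that is 7.7 kcal/mol higher, in electronic energy in the gas phase. In the same way, with B3LYP-D3(BJ)/def2-SVP as the reference, PBE0-D3(BJ)/def2-SVP//B3LYP-D3(BJ)/def2-SVP gives a barrier, counted from the reactant at its lowest located minimum, that is 1.9 kcal/mol higher, in electronic energy in the gas phase.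

Last comes the medium, with two continuum treatments of each of two solvents. For the first solvent, the barrier, counted from the reactant at its lowest located minimum, rises by 1.4 kcal/mol on the way from the gas phase into a conductor-like polarizable continuum model of acetonitrile, at B3LYP-D3(BJ)/def2-SVP, in electronic energy. With its second treatment, the barrier, counted from the reactant at its lowest located minimum, rises by 1.2 kcal/mol on the way from the gas phase into the SMD (solvation model based on density) continuum model of acetonitrile, at B3LYP-D3(BJ)/def2-SVP, in electronic energy. For the other solvent, the barrier, counted from the reactant at its lowest located minimum, moves by 0.9 kcal/mol on the way from the gas phase into a conductor-like polarizable continuum model of toluene, at B3LYP-D3(BJ)/def2-SVP, in electronic energy: the two values count as about the same. With its second treatment, the barrier, counted from the reactant at its lowest located minimum, moves by 0.7 kcal/mol on the way from the gas phase into the SMD (solvation model based on density) continuum model of toluene, at B3LYP-D3(BJ)/def2-SVP, in electronic energy: the two values count as about the same.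

The step has a reaction energy of -14.6 kcal/mol in electronic energy between the minima at the two ends of the path at ωB97M-V/def2-TZVP//B3LYP-D3(BJ)/def2-SVP in the gas phase. It also has a reaction energy of -17.2 kcal/mol in electronic energy between the minima at the two ends of the path at B3LYP-D3(BJ)/def2-SVP in the gas phase.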